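The bonds at stake in `CS[C:1]1=[CH:2][C@H:5]2[C:7](C(F)(F)F)=[CH:8][C@@H:4]1[C:11](=O)[O:6]2>>O=[C:11]=[O:6].CS[c:1]1[cH:4][cH:8][c:7](C(F)(F)F)[cH:5][cH:2]1` are C4-C11 and C5-O6, both to be broken; every other change lies in the order of bonds already present.

As drawn, from left to right, this step is a retro-Diels-Alder loss of carbon dioxide from the bicyclic adduct of a 2-pyrone and an alkyne.

Where do the two bonds sit? The reactant is a bicyclic lactone with C4 and C5 as its bridgeheads, each bearing one hydrogen. Three bridges of two atoms join them: C1 and C2, C8 and C7, and C11 and O6. C4 is bonded to C1, C8 and C11, and C5 to C2, C7 and O6. C11 also carries a carbonyl oxygen, which makes the third bridge the lactone.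

What stands on the other two bridges? C1 bears a methylthio group and C2 a hydrogen; C7 bears a trifluoromethyl group and C8 a hydrogen. C1-C2 and C7-C8 are the two carbon-carbon double bonds of the reactant. In the six-membered carbon ring C1, C2, C5, C7, C8, C4, the atoms C1 and C7 stand three bonds apart in either direction.

What is new in the products? C11 and O6 leave with the carbonyl oxygen as carbon dioxide, in which O6-C11 rises to a double bond. C4-C8, C4-C1, C7-C5 and C5-C2, single bonds in the reactant, gain double-bond character in the new benzene ring. C4 and C5 now bear one hydrogen and two ring neighbours each, and their stereocentres are gone.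

Gas phase, electronic energies, barriers from the reactant at its lowest located minimum; the geometries come from B3LYP-D3(BJ)/def2-SVP.

+5.2 kcal/mol: by so much this step's barrier moves from B3LYP-D3(BJ)/def2-SVP, 12.4 kcal/mol, to ωB97M-V/def2-TZVP, 17.6 kcal/mol. In its class, 357 steps computed alike, the same change comes to +4.8 kcal/mol in the median and to between +4.3 kcal/mol and +5.3 kcal/mol in eight of ten: this step lies inside that span. What carries over to a next step computed alike is the barrier at B3LYP-D3(BJ)/def2-SVP plus the class's median, with an allowance of 0.5 kcal/mol, as an estimate of the barrier at ωB97M-V/def2-TZVP: it held in eight of ten or more of these steps. This step itself: 12.4 kcal/mol at B3LYP-D3(BJ)/def2-SVP against 17.6 kcal/mol at ωB97M-V/def2-TZVP, 5.2 kcal/mol apart; with the median added 17.2 kcal/mol, 0.4 kcal/mol apart: within the allowance. This step belongs to the 357 steps counted.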